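How high is the barrier in this step, and which bond gives way first?

Start with what the drawing shows: `CCOC(=O)/[CH:6]=[CH:1]/[CH2:4][O:7][C:9](C(F)(F)F)=[NH:2]>>CCOC(=O)[C@@H:6]([CH:1]=[CH2:4])[NH:2][C:9](C(F)(F)F)=[O:7]`. C6 carries the ester group and is double-bonded to C1. C1 is joined to C4, a methylene end that is bonded to O7. O7 is bonded to C9, which carries the trifluoromethyl group and is double-bonded to N2, which bears one hydrogen. As drawn, from left to right, this step is a [3,3]-sigmatropic rearrangement of an allylic imidate to an amide (the Overman type). From left to right, N2-C6 forms and O7-C4 breaks. In the same step C1-C6 drops to a single bond, C4-C1 rises to a double bond, N2-C9 drops to a single bond and C9-O7 gains double-bond character.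

From the structures alone, the forecaster pictured all of this as one concerted event through a single transition state, so it expected a path of one stage. The forecaster reasoned that the trifluoromethyl group on C9 would make O7 a better leaving group. It concluded that O7-C4 should loosen readily and change ahead of N2-C6. The forecaster judged that the transition state would be central. It thought that the barrier would come from reorganising the cyclic array and cleaving a strong carbon-oxygen bond.

Now walk along the path with the calculation. The setting, unless another is named: electronic energy, B3LYP-D3(BJ)/def2-SVP, the gas phase, with a barrier measured from the minimum at the reactant end of the path. By bond order is meant the Wiberg bond order in the IAO basis, by charge the IAO charge. Keep your eye on N2-C6 and O7-C4: once 1% of the stretch of the path in which the bonds change lies behind, the electronic energy at B3LYP-D3(BJ)/def2-SVP in the gas phase has come to 18.5 kcal/mol above the minimum at the reactant end of the path; N2-C6 measures 2.53 Å (bond order 0.04), O7-C4 measures 1.52 Å (0.84).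

Where does the transition state lie? The transition state lies at 43% of the stretch of the path in which the bonds change. The blind forecast that the transition state would be central holds: early or late is judged here by the bond orders: on average the two forming and breaking bonds have come 46% of their way at the transition state (early under 40%, late over 60%), which makes it central; the place on the way, in per cent of the stretch, is a second measure. In the optimised structure of the transition state the reacting atoms form a ring of six atoms, in the chair shape.

How high is the climb? The calculation gives a barrier of 38.6 kcal/mol at ωB97M-V/def2-TZVP//B3LYP-D3(BJ)/def2-SVP in the gas phase, in electronic energy, above the minimum at the reactant end of the path. Beside it stands a barrier of 32.7 kcal/mol at B3LYP-D3(BJ)/def2-SVP in the gas phase, in electronic energy, above the minimum at the reactant end of the path. The blind forecast of 27.0 kcal/mol for the barrier in electronic energy above the minimum at the reactant end of the path at B3LYP-D3(BJ)/def2-SVP in the gas phase was 5.7 kcal/mol too low.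

Do N2-C6 and O7-C4 change together, or one after the other? O7-C4 is half changed at 35% of the stretch of the path in which the bonds change, and N2-C6 is half changed at 58% of that stretch. O7-C4 is further along than N2-C6 at the transition state. As to the sequence, the blind forecast that O7-C4 would change before N2-C6 along the path holds: along the path O7-C4 changes before N2-C6. For the overall form of the path, the forecast that the path would run in one stage holds: the path has a single stage.

Now back to N2-C6 and O7-C4: once 76% of the stretch of the path in which the bonds change lies behind, the electronic energy at B3LYP-D3(BJ)/def2-SVP in the gas phase has come to 22.1 kcal/mol above the minimum at the reactant end of the path; N2-C6 measures 1.82 Å (bond order 0.70), O7-C4 measures 2.33 Å (0.08). The point at 76% of that stretch is not the path's end: its energy stands 37.0 kcal/mol above the minimum at the product end of the path. The step has a reaction energy of -14.9 kcal/mol at B3LYP-D3(BJ)/def2-SVP in the gas phase, in electronic energy, between the minima at the two ends of the path.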